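The bonds we have to make and break stand in `C[C:2]([CH3:7])=[C:3](C)[N-:4][N+:6]#[C:10]C(F)(F)F>>C[C:2](=[CH2:7])/[C:3](C)=[N:4]\[N:6]=[CH:10]\C(F)(F)F`: H7-C10 forms and H7-C7 breaks. We read along the chain from the hydrogen. H7 is bonded to C7, a methyl carbon attached to C2. C2 also carries a second methyl group and has a double bond to C3. C3 carries a methyl group of its own and N4, which bears the negative charge. N4 is joined to N6, which bears the positive charge, and N6 has a triple bond to C10, the carbon with the trifluoromethyl group. On the right-hand side of the drawing, C7-C2 rises to a double bond, C2-C3 drops to a single bond, C3-N4 rises to a double bond and N6-C10 drops to a double bond. The formal charges on N4 and N6 are gone, and H7 ends up on C10, at the other end of the chain.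

The step drawn here, read from left to right, is a [1,6] shift of hydrogen from a methyl group, cis to the dipole on the far carbon of the vinyl group, to the nitrile carbon of an N-vinyl nitrile imine, giving an azine.

This shift is one of two rival steps of this nitrile imine, and this calculation does not show it to beat the other, ring closure to a 4H-pyrazole.

Two things are open for us. How high is the saddle point of this step? And how far does that number differ from one level of theory to another? We work with one set of structures: the saddle point and the minima on both sides are optimised at B3LYP-D3(BJ)/def2-SVP in the gas phase. The single points at B3LYP/def2-SVP and B3LYP-D3(BJ)/def2-TZVP stand on those same structures.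

One convention for all that comes: energies are given in electronic energy at B3LYP-D3(BJ)/def2-SVP in the gas phase and a barrier is counted from the reactant at its lowest located minimum, unless something else is named.

What does the dispersion term do to the barrier? At B3LYP-D3(BJ)/def2-SVP, in electronic energy, the D3(BJ) dispersion term lowers the barrier, counted from the reactant at its lowest located minimum, by 1.6 kcal/mol. And what does the change of basis set do? From B3LYP-D3(BJ)/def2-SVP to B3LYP-D3(BJ)/def2-TZVP//B3LYP-D3(BJ)/def2-SVP the barrier, counted from the reactant at its lowest located minimum, moves by 0.9 kcal/mol: the two values count as about the same; both barriers are in electronic energy in the gas phase.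

With the two shifts on the board, we write the barriers themselves beneath them, in the same order of levels, beginning from the geometry's own: with the saddle point and the minima on both sides kept as optimised at B3LYP-D3(BJ)/def2-SVP, the barrier in electronic energy above the reactant at its lowest located minimum in the gas phase comes to 24.4 kcal/mol at B3LYP-D3(BJ)/def2-SVP, 26.0 kcal/mol at B3LYP/def2-SVP and 25.3 kcal/mol at B3LYP-D3(BJ)/def2-TZVP.

The reaction energies get a line of their own on the board, in that order again. From the nitrile imine to the azine, we write down a -21.7 kcal/mol reaction energy between the reactant and the product, each at its lowest located minimum, in electronic energy at B3LYP-D3(BJ)/def2-SVP in the gas phase. Next on the line stands a -21.0 kcal/mol reaction energy between the reactant and the product, each at its lowest located minimum, in electronic energy at B3LYP/def2-SVP//B3LYP-D3(BJ)/def2-SVP in the gas phase. The line closes with a -23.2 kcal/mol reaction energy between the reactant and the product, each at its lowest located minimum, in electronic energy at B3LYP-D3(BJ)/def2-TZVP//B3LYP-D3(BJ)/def2-SVP in the gas phase.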